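`O=[c:5]1[o:1][c:3](-c2cccc(-c3ccccc3)c2)[n:9][s:2]1`

Start with what the drawing fixes. The ring has five atoms, and they run C5, O1, C3, N9, S2 and back to C5. C5 carries the exocyclic carbonyl oxygen and is bonded to O1 and S2. C3 is bonded to O1 and N9 and carries the aryl group, a benzene ring with a further phenyl ring at its meta position. Neither the ring nitrogen nor the sulfur bears a substituent.

The reaction as drawn is `O=[c:5]1[o:1][c:3](-c2cccc(-c3ccccc3)c2)[n:9][s:2]1>>O=[C:5]=[O:1].c1ccc(-c2cccc([C:3]#[N+:9][S-:2])c2)cc1`.

The step drawn here, read from left to right, is a loss of carbon dioxide from a 1,3,4-oxathiazol-2-one to a nitrile sulfide.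

Two ring bonds must break: C3-O1 and S2-C5. C5 leaves with O1 and the exocyclic oxygen as carbon dioxide. C3, N9 and S2 stay on the aryl group, with a formal plus charge on N9 and a formal minus charge on S2. In the drawn product, C5-O1 is a double bond and C3-N9 a triple bond.

What has to be known before anyone quotes a barrier for this? How high is the saddle point between these two ends? From which point is that height counted? How far does the number move when the level changes on the same geometries? And where does the step end in energy?

Any height needs its terms stated: what follows is electronic energy at ωB97M-V/def2-TZVP on geometries from B3LYP-D3(BJ)/def2-SVP in the gas phase wherever nothing else is named, with each barrier counted from the reactant at its lowest located minimum. The calculation finds a barrier in electronic energy above the reactant at its lowest located minimum at ωB97M-V/def2-TZVP//B3LYP-D3(BJ)/def2-SVP in the gas phase that comes to 41.2 kcal/mol.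

A sceptic asks next about the zero. One molecule enters this step, and the path has a minimum of its own at the reactant end. What does a count from that minimum give? The step shows a barrier in electronic energy above the minimum at the reactant end of the path at ωB97M-V/def2-TZVP//B3LYP-D3(BJ)/def2-SVP in the gas phase that comes to 41.2 kcal/mol.

Now the level, with the geometries held as they are. What does each method give for this one saddle point? The barrier in electronic energy above the reactant at its lowest located minimum in the gas phase, always with the saddle point and the minima on both sides as optimised at B3LYP-D3(BJ)/def2-SVP, comes to 33.6 kcal/mol at B3LYP-D3(BJ)/def2-SVP, 40.6 kcal/mol at PBE0-D3(BJ)/def2-TZVP, 37.9 kcal/mol at ωB97X-D/6-311+G(d,p), 40.6 kcal/mol at ωB97X-D/def2-TZVP and 41.2 kcal/mol at ωB97M-V/def2-TZVP.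

Each of these can also be set against the level that produced the geometries, one comparison at a time. For the first comparison, in electronic energy in the gas phase, the change from B3LYP-D3(BJ)/def2-SVP to PBE0-D3(BJ)/def2-TZVP//B3LYP-D3(BJ)/def2-SVP raises the barrier, counted from the reactant at its lowest located minimum, by 6.9 kcal/mol. For the second, in electronic energy in the gas phase, the change from B3LYP-D3(BJ)/def2-SVP to ωB97X-D/6-311+G(d,p)//B3LYP-D3(BJ)/def2-SVP raises the barrier, counted from the reactant at its lowest located minimum, by 4.2 kcal/mol. For the third, in electronic energy in the gas phase, the change from B3LYP-D3(BJ)/def2-SVP to ωB97X-D/def2-TZVP//B3LYP-D3(BJ)/def2-SVP raises the barrier, counted from the reactant at its lowest located minimum, by 7.0 kcal/mol.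

One question remains: where does the step lead?

The computed path shows an 8.4 kcal/mol reaction energy in electronic energy between the minima at the two ends of the path at B3LYP-D3(BJ)/def2-SVP in the gas phase.

The same path shows a 17.3 kcal/mol reaction energy in electronic energy between the minima at the two ends of the path at ωB97M-V/def2-TZVP//B3LYP-D3(BJ)/def2-SVP in the gas phase.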